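How high is the barrier for `Nc1cc(c[n:3]c1)-c1cnc(N)nc1.c1cc([CH2:4][Br:9])ccc1F>>c1c([CH2:4][n+:3]2cc(cc(c2)-c2cnc(N)nc2)N)ccc(F)c1.[Br-:9]`, and how long are the two changing bonds at its transition state?

Someone who sees only these structures would think first of two neutral molecules becoming an ion pair. The step is a displacement of halide from an alkyl halide by the ring nitrogen of a pyridine-type ring. The substrate is `n1cc(cc(N)c1)-c1cnc(nc1)N` and the fluorobenzyl bromide is `c1(ccc(cc1)CBr)F`.

Let us stay with that first reader, the forecaster, for a moment. The forecaster argued that the transition state should have to pay for the charge separation itself. It reasoned that the amino group should make the ring richer and N3 a somewhat better nucleophile than in plain pyridine. It thought the aminopyrimidinyl substituent should help spread the charge. At C4 the forecaster expected the aryl ring to stabilise the loosened centre and to lower the barrier compared with a simple methyl halide. In the forecaster's view bromide would be a good leaving group.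

For the height, the forecaster reasoned that attraction between the two ring systems would help the electronic barrier, and that bringing two molecules together would add a further cost in free energy. The forecaster expected C4-Br9 to be strongly stretched at the transition state. It expected N3-C4 to remain clearly longer than the final bond, since it pictured a fairly loose benzylic transition state.

Now we can turn to the calculation. The source of energies and geometries is OrbMol v2, a neural network potential. Counting starts at the isolated molecules, with gas-phase free energy (low modes after Grimme, 298 K, 1 atm), unless said otherwise. This step has a barrier that comes to 36.3 kcal/mol. The blind guess of 27.0 kcal/mol for the barrier turned out 9.3 kcal/mol too low. The barrier comes from a single initial conformer.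

Next come the bonds themselves. GFN2-xTB gave charges and Wiberg bond orders. The reactant side has C4-Br9 measuring 1.97 Å in the path's first minimum. The saddle point shows C4-Br9 of length 2.59 Å at the transition state, with a C4-Br9 bond order of 0.43. On the carbon-bromine distance, the guess of 2.55 Å for C4-Br9 came out 0.04 Å too short.

Look at the two partners as well. The substrate has given up charge at the saddle point, and the fluorobenzyl bromide has taken up charge at the transition state.

The other bond to examine is N3-C4. The product side has N3-C4 of length 1.49 Å at the product end. The saddle point shows an N3-C4 distance of 1.94 Å at the transition state, with an N3-C4 bond order of 0.37. The forecast of 2.05 Å for N3-C4 turned out 0.11 Å too long. The potential was built to copy ωB97M-V with def2-TZVPD.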